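Bonds to account for in `C[Si](C)(C)O[C-:6]([CH:4]=[CH2:1])[N+:8]#[C:7]C>>C[Si](C)(C)O[C:6]1=[CH:4][CH2:1][C:7](C)=[N:8]1`: C7-C1 has to be made, and no bond is drawn as broken outright. As drawn, from left to right, this step is a 1,5-electrocyclisation of a C-vinyl nitrile ylide.

The reactant is an open chain of five heavy atoms in a row, C1, C4, C6, N8 and C7, with substituents on C6 and C7. C6 carries the formal minus charge and bears a trimethylsilyloxy group through its oxygen. N8 carries the formal plus charge and is triple-bonded to C7, which bears a methyl group. C4 is the inner vinyl carbon with one hydrogen, and C1 is the terminal methylene carbon, double-bonded to C4.

C7-C1 forms between the two chain ends and closes a five-membered ring of C6, C4, C1, C7 and N8. C4-C1 drops to a single bond, and C6-C4 rises to a double bond. In the product C1 is a ring methylene, C7 is double-bonded to N8, and neither C6 nor N8 carries a formal charge.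

The two barriers told here count from the reactant at its lowest located minimum; in this class one molecule passes through the saddle point; all at B3LYP-D3(BJ)/def2-SVP in the gas phase, the geometries and harmonic frequencies too. The energy that vibrations keep at absolute zero, the zero-point energy, differs between starting point and saddle point: that difference is added to the electronic barrier. The electronic barrier of this step, 11.0 kcal/mol, becomes 10.5 kcal/mol with zero-point energy: the correction amounts to -0.5 kcal/mol. Counted over 73 of the class's steps, the correction has a median of -0.5 kcal/mol; the middle four fifths reach from -0.6 kcal/mol to -0.3 kcal/mol; the step told here lies inside that range. The rule to carry over: electronic barrier less 0.5 kcal/mol gives the barrier with zero-point energy, within 0.2 kcal/mol for at least four in five counted steps. For this step the median correction gives 10.5 kcal/mol, the computed barrier 10.5 kcal/mol: a gap of 0.0 kcal/mol, inside the margin.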